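Notes to self on this fragmentation, starting with the drawing: `C[C:4]1(C)[C:6](=O)[O:1][C@@H:3]1c1ccccc1F>>C[C:4](C)=[CH:3]c1ccccc1F.O=[C:6]=[O:1]`. On the left, C4 carries two methyl groups, and C3 carries one hydrogen and a phenyl ring with fluorine on the ring carbon next to the point of attachment. C6 is a carbonyl carbon, and O1 is the ring oxygen of the ester group, joined to C6 on one side and to C3 on the other. The lactone ring holds four atoms: C3, C4, C6 and O1. C3 is the one stereocentre as drawn.

Now go round the ring bond by bond. C4-C6 breaks, and C6 departs with its carbonyl oxygen. C3-O1 breaks, and O1 stays on C6. O1-C6 rises to a double bond, so C6 ends up with two double bonds to oxygen, and that is carbon dioxide, `O=[C:6]=[O:1]`. The carbonyl double bond at C6 stands on both sides of the arrow as drawn. C4-C3 rises to a double bond, and that gives the alkene `CC(C)=Cc1ccccc1F`. Of the four ring bonds, two break and two rise to double bonds, and neither product has the lactone ring.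

Nothing outside the ring changes as drawn: the methyl groups stay on C4, and the hydrogen and the fluorophenyl ring stay on C3. The stereocentre at C3 is gone in the alkene, and the two methyl groups on C4 leave the alkene with no cis and trans forms. The carbon count works out as well: eleven in the reactant, ten in the alkene and one in carbon dioxide. One molecule goes in and two come out, all in a single step. What I want from this step is the height of its one saddle point.

Each number in a solvent rests on single points at the gas-phase geometries, in electronic energy at B3LYP-D3(BJ)/def2-SVP, and is set against the gas phase; the barrier is counted from the minimum at the reactant end of the path; up to 0.5 kcal/mol counts as about the same. For this fragmentation the calculation finds a barrier of 38.5 kcal/mol in the gas phase. Acetonitrile lowers the barrier by 5.1 kcal/mol in the conductor-like model and lowers it by 4.4 kcal/mol in SMD. Toluene lowers the barrier by 2.6 kcal/mol in the conductor-like model and lowers it by 2.0 kcal/mol in SMD. Acetonitrile leaves the barrier 2.5 kcal/mol below where toluene leaves it, both in the conductor-like model. By charge is meant the IAO charge. The labelled atoms are the ring carbons C3, C4 and C6 and the ring oxygen O1, and at them C4-C6 and C3-O1 break while C4-C3 and O1-C6 rise to double bonds. The labelled atoms bear 0.23 e more charge, whatever its sign, at the transition state than at the reactant end of the path. Of every 100 steps computed alike whose labelled atoms bear over 0.10 e more charge, signs aside, at the transition state, acetonitrile in the conductor-like model lowers the barrier in 64, leaves it about the same in 20 and raises it in 16: this step is one of the 64 with the lower barrier; in SMD acetonitrile lowers this step's barrier. With the geometries unchanged, a better level, ωB97M-V/def2-TZVP, gives this step a gas-phase barrier of 45.5 kcal/mol.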